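Which bonds are new in `C[N+:8](=[CH2:4])[CH2-:3].C[C:2]#[C:5]Br>>C[N:8]1[CH2:4][C:2](C)=[C:5](Br)[CH2:3]1`, and what margin do I keep for a further step of this class?

Start with the groups at the reacting atoms. In `[CH2:4]=[N+:8]([CH2-:3])C`, N8 carries a methyl group and a formal positive charge, C4 is a methylene end double-bonded to N8, and C3 is a methylene end singly bonded to N8 with a formal negative charge. In `C[C:2]#[C:5]Br`, C2 carries a methyl group, C5 carries a bromine atom, and a triple bond joins C2 to C5.

The step drawn here, read from left to right, is a 1,3-dipolar cycloaddition of an azomethine ylide to an alkyne.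

The product `C[C:2]1=[C:5](Br)[CH2:3][N:8](C)[CH2:4]1` is one neutral molecule, a five-membered ring of N8, C4, C2, C5 and C3. Its new bonds are C4-C2 and C3-C5. No bond between the labelled atoms is gone. C4-N8 drops to a single bond, and C2-C5 is a double bond on the product side. The formal charges on N8 and C3 are absent there.

The geometries come from B3LYP-D3(BJ)/def2-SVP and stay the same at both levels; electronic energies in the gas phase are used throughout; each reaction energy is taken between the separate, relaxed molecules of the two sides. This step's reaction energy is -91.6 kcal/mol at B3LYP-D3(BJ)/def2-SVP and -84.8 kcal/mol at B3LYP-D3(BJ)/def2-TZVP, a shift of +6.8 kcal/mol. In this class, with 482 steps counted, the shift has a median of +7.2 kcal/mol, eight of ten from +5.8 kcal/mol to +8.2 kcal/mol; this step is among those counted and lies inside that span. As to a further step of the class, the class's rule gives its reaction energy at B3LYP-D3(BJ)/def2-TZVP as the one at B3LYP-D3(BJ)/def2-SVP plus 7.2 kcal/mol, allowing 1.4 kcal/mol, as far as that span reaches from the median; what the margin covers is the shift's spread among the counted steps, not the error of either level. Applied to this step, the rule turns -91.6 kcal/mol into -84.4 kcal/mol (plus 7.2 kcal/mol), against -84.8 kcal/mol at B3LYP-D3(BJ)/def2-TZVP; 0.4 kcal/mol apart, inside the margin.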